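How high is the barrier when a rhodium hydride passes its hydrogen to an alkene held on the same metal? The step is drawn here: `[RhH:4]<-1(<-[C-]#[O+])(<-[CH:1](=[CH2:2]1)[C@](C(=O)O)(N)CCCCN)(<-[P](C(C)(C)C)(C(C)(C)C)C(C)(C)C)<-[C-]#[O+]>>[Rh:4]([C@H:1]([CH3:2])[C@@](CCCCN)(N)C(O)=O)(<-[C-]#[O+])(<-[C-]#[O+])<-[P](C(C)(C)C)(C(C)(C)C)C(C)(C)C` The alkene is the vinyl group of alpha-vinyl lysine, whose quaternary carbon, attached to C1, also carries a carboxylic acid, an amine and an aminobutyl chain. Both energies and geometries were obtained with a neural network potential named OrbMol v2. In the starting complex Rh4 bears tri-tert-butylphosphine and two carbon monoxide ligands. H4 sits directly on Rh4, and C1 and C2 together hold the metal side-on. What happens here is an insertion of an alkene into a rhodium-hydrogen bond that gives the branched alkyl. In the drawing C2-H4 forms while Rh4-H4 and Rh4-C2 break. C1 keeps its bond to Rh4 throughout, and C2 ends as a methyl group on C1.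

The drawing leaves several questions open. Must the alkene turn before H4 can reach C2? How far has H4 travelled at the saddle point, and how firmly is C2 still held by the metal? Does the end lie above or below the start? At the start the alkene lies across the line from Rh4 to H4, so its turn is part of the climb. Rh4-H4 passes from 1.54 Å before the step to 1.61 Å at the transition state, and C1-C2 is 1.39 Å before the step, 1.44 Å at the transition state and 1.54 Å after the step. C2-H4 is 1.52 Å in the transition structure and 1.09 Å after the step. Rh4-C2 comes to 2.24 Å at the transition state, and Rh4-C1 is 2.17 Å at the saddle. The angle C1-Rh4-H4 is 73° in the transition structure, and the angle Rh4-H4-C2 is 91° at the transition state.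

The energies come next. OrbMol v2 was fitted to ωB97M-V/def2-TZVPD; a small network trained at this level on like steps corrected the electronic energies. Forms with the ligands rearranged were not computed. Gas-phase electronic energy is meant, counted from the starting minimum. The climb from the start to the saddle point amounts to a barrier of 20.0 kcal/mol. The path was traced from one initial conformer. The end lies 3.1 kcal/mol above the start. The electronic energies hold no zero-point energy, while a hydrogen moves in this step.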